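Bonds first, by their atom labels: what has to be made and what has to be broken in `Cc1ccc([C:5]#[N+:6][CH-:3][C:4](C)=[CH2:9])cc1>>Cc1ccc([C:5]2=[N:6][CH:3]=[C:4](C)[CH2:9]2)cc1`? The step drawn here, read from left to right, is a 1,5-electrocyclisation of a C-vinyl nitrile ylide. C5-C9 has to be made, and it is the one new bond; no bond is gone as drawn. What do you have on the left? An open chain of five atoms runs C5, N6, C3, C4, C9, with a formal plus charge on N6 and a formal minus charge on C3. C5-N6 is drawn triple, C3-C4 single and C4-C9 double. What sits on that chain? C5 carries a para-tolyl group, C3 one hydrogen, C4 a methyl group, and C9 is a methylene end. And on the right? You have a neutral five-membered ring with one nitrogen, N6, and four carbons. C5-N6 is drawn double there, C3-C4 rises to a double bond, and C4-C9 drops to a single bond. What has C5 become? It has three neighbours: N6, C9 and a carbon of the para-tolyl ring. And C9? Its two carbon neighbours are C4 and C5, and it is the ring's methylene group. Electronic energies in the gas phase are used throughout; each reaction energy is taken between the reactant and the product, each at its lowest located minimum; the geometries come from B3LYP-D3(BJ)/def2-SVP and stay the same at both levels. From B3LYP-D3(BJ)/def2-SVP to B3LYP-D3(BJ)/def2-TZVP this step's reaction energy goes from -42.2 kcal/mol to -40.4 kcal/mol; that is a shift of +1.8 kcal/mol. Within the class, over 99 counted steps, the median shift is +1.2 kcal/mol, with eight of ten between +0.6 kcal/mol and +1.9 kcal/mol; this step is among those counted and lies inside that span. As to a further step of the class, the reaction energy at B3LYP-D3(BJ)/def2-TZVP is estimated as the one at B3LYP-D3(BJ)/def2-SVP plus 1.2 kcal/mol, usually to within 0.7 kcal/mol, that span's farthest reach from its median; what the margin covers is the shift's spread among the counted steps, not the error of either level. On this step: -42.2 kcal/mol plus 1.2 kcal/mol gives -41.0 kcal/mol, against -40.4 kcal/mol at B3LYP-D3(BJ)/def2-TZVP; the two values lie 0.6 kcal/mol apart, inside the margin.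

How often such an estimate holds was counted on some computed cases of the class; for further cases it may hold less often.

B3LYP-D3(BJ)/def2-TZVP puts this step's reaction energy too high: on the same geometries ωB97M-V/def2-TZVP gives -49.8 kcal/mol.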